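The forecaster in this case had the drawn structures, the bonds that change, the level and the medium, and it had no computed number of any kind. The step, with its reacting atoms labelled, is `C[C@H:5]1[O:6][C:7](=O)[CH2:2][CH:9]=[C:4]1c1ccc(Br)cc1>>C/[CH:5]=[C:4](\c1ccc(Br)cc1)[CH:9]=[CH2:2].O=[C:7]=[O:6]`. As drawn, from left to right, this step is a retro-hetero-Diels-Alder loss of carbon dioxide from a 3,6-dihydro-2-pyranone to a diene.

The reactant is a six-membered ring that holds its ester group inside it. C7 is the carbonyl carbon, joined to O6 and C2. C5 carries the methyl group and is joined to O6 and C4. C4 bears the bromophenyl group and is doubly bonded to C9. Two bonds break, C2-C7 and C5-O6. In the drawn products C2-C9 and C4-C5 rise to double bonds, C9-C4 drops to a single bond, and O6-C7 rises to a double bond in carbon dioxide.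

The forecaster reasoned that C5-O6 would loosen with help from the emerging conjugation around C4 and its aryl group, and that delocalization into the carbonyl group would help on the oxygen side. It mistook C2-C7, which is in fact allylic, for a plain carbon-carbon bond beside a methylene with no stabilizing group, so it expected that bond to lag. The forecaster expected C5-O6 to be the more stretched of the two at the transition state. The forecaster thought that the aryl conjugation and the methyl group would lower the barrier somewhat against an unsubstituted ring. The barrier should then come from a transition state that breaks two bonds, counted as a free energy in the gas phase. The forecaster argued that both bonds must be largely broken before the new conjugation paid back. It therefore pictured a central transition state.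

The energy of the step is the first thing to settle. Energies are given in free energy (harmonic, 1 M) at ωB97M-V/def2-TZVP//B3LYP-D3(BJ)/def2-SVP in the gas phase, unless something else is named, and a barrier is counted from the minimum at the reactant end of the path. For the passage out of the ring, the calculation gives a 39.9 kcal/mol barrier in free energy (harmonic, 1 M) above the minimum at the reactant end of the path at ωB97M-V/def2-TZVP//B3LYP-D3(BJ)/def2-SVP in the gas phase. The blind forecast of 36.0 kcal/mol for the barrier in free energy (harmonic, 1 M) above the minimum at the reactant end of the path at ωB97M-V/def2-TZVP//B3LYP-D3(BJ)/def2-SVP in the gas phase was 3.9 kcal/mol too low. Between the two ends of the path stands a -3.9 kcal/mol reaction energy in free energy (harmonic, 1 M) between the minima at the two ends of the path at ωB97M-V/def2-TZVP//B3LYP-D3(BJ)/def2-SVP in the gas phase. The saddle point itself has a single imaginary frequency of 472i cm-1, and the path runs in one stage.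

The geometry of that saddle point comes next, beginning with the carbon-carbon bond. The optimised structures have C2-C7 measuring 1.52 Å at the reactant end of the path and C2-C7 measuring 1.76 Å at the transition state. The forecast of 2.02 Å for C2-C7 was 0.26 Å too long. The carbon-oxygen bond appears in the same structures as C5-O6 measuring 1.44 Å at the reactant end of the path and C5-O6 measuring 2.21 Å at the transition state. The forecast of 2.22 Å for C5-O6 was 0.01 Å too long, which counts as a hit.

Distances are one description of the ring, and the electrons give another. Bond orders are Wiberg bond orders in the IAO basis and charges are IAO charges, at B3LYP-D3(BJ)/def2-SVP. The bond order of C2-C7 at the transition state, 0.62, is larger than that of C5-O6, 0.26. Around the rest of the ring the saddle point shows a bond order of 1.30 for C2-C9 at the transition state, a bond order of 1.39 for C4-C5 and a bond order of 1.51 for O6-C7. The bond drawn double in the reactant has a bond order of 1.40 for C9-C4. On the oxygen of the breaking carbon-oxygen bond the calculation has O6 with a charge of -0.34 e at the reactant end of the path and O6 with a charge of -0.46 e at the transition state. Its carbon partner shows C5 with a charge of 0.10 e at the reactant end of the path and C5 with a charge of 0.06 e at the transition state.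

There remains the question of where on the path the saddle point stands. C2-C7 stands at 36% of its change in bond order, while C5-O6 stands at 72% of its change in bond order. A second measure is the motion across the saddle point: C2-C7 makes up 66% of the stretching of the two breaking bonds in the imaginary mode, and C5-O6 makes up 34% of the stretching of the two breaking bonds in the imaginary mode. As for the sequence, along the path C2-C7 lags behind C5-O6. For the transition state as a whole, the two breaking bonds have made 54% of their change in bond order on average at the transition state. The blind forecast that the transition state would be central holds: this is a central transition state.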